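On seeing `C#CC(C)(C)C(C)=O` and `CC(=O)C=C=C(C)C` side by side, the forecaster pictured the acetyl group sliding as a unit from one end of the propargyl system to the other. In the labelled form the step is `C[C:6](=O)[C:4](C)(C)[C:1]#[CH:5]>>C[C:6](=O)[CH:5]=[C:1]=[C:4](C)C`. The carbonyl carbon C6 is bonded to the quaternary carbon C4 in the reactant and to the former alkyne terminus C5 in the product. C4-C6 breaks, and C6-C5 forms. C1 links C4 to C5 throughout and becomes the central carbon of the allene. The reacting atoms C4, C1, C5 and C6 make up a ring of four atoms at the transition state.

The forecaster reasoned that an acyl group should migrate with some help from its own carbonyl unit. It thought that the carbonyl oxygen could take up part of the charge that builds during the shift. The forecaster expected the product to be the stabler side, and it expected this to pull the saddle point somewhat toward the reactant. Against that pull, the forecaster argued that a strong carbon-carbon single bond would have to be largely given up before its replacement could be built. The forecaster concluded that the two partial bonds should come out alike in length, and it expected the breaking bond to be slightly the shorter of the two. On balance the transition state was expected to be central. For the energy, the forecaster judged that cleaving such a bond within a four-membered cyclic arrangement should be costly. It thought that the assistance from the acyl group and the stabilisation by the methyl and carbonyl groups would offset that cost only in part.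

The geometry comes before the energy. In the optimised reactant the bond that has to go appears as C4-C6 measuring 1.56 Å at the reactant end of the path. At the saddle point the same contact is found as C4-C6 measuring 2.12 Å at the transition state. For this breaking bond, the forecast of 2.15 Å for C4-C6 came out 0.03 Å too long, which counts as a hit. The new bond is followed from the other side: the optimised product has C6-C5 measuring 1.49 Å at the product end of the path, and the saddle point shows C6-C5 measuring 2.07 Å at the transition state. The forecast of 2.22 Å for C6-C5 came out 0.15 Å too long, which counts as a hit. The two partial bonds can also be set directly against each other: C4-C6 at the transition state, 2.12 Å, is longer than C6-C5, 2.07 Å.

Lengths alone do not tell how much bonding remains, and bond orders address that question. A word on definitions: the bond orders are of Wiberg's kind, in the IAO basis and the charges are IAO charges, at B3LYP-D3(BJ)/def2-SVP. The migrating carbon is tied to its two neighbours by a bond order of 0.34 for C4-C6 at the transition state and a bond order of 0.35 for C6-C5. Expressed as progress, C4-C6 has covered 64% of the way to its product bond order, while C6-C5 has covered 33% of the way to its product bond order. The carbon chain beneath the migrating group shows a bond order of 1.29 for C4-C1 and a bond order of 2.24 for C1-C5. The two forming and breaking bonds have made 48% of their change in bond order on average. As to where the saddle point lies along the path, the blind forecast that the transition state would be central holds: the saddle point is central.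

What remains is the cost of reaching this arrangement. The convention is as follows: unless something else is named, an energy here is an electronic energy at ωB97M-V/def2-TZVP on geometries from B3LYP-D3(BJ)/def2-SVP in the gas phase, and a barrier is counted from the minimum at the reactant end of the path. Across the whole step the calculation returns a -8.7 kcal/mol reaction energy in electronic energy between the minima at the two ends of the path at ωB97M-V/def2-TZVP//B3LYP-D3(BJ)/def2-SVP in the gas phase. The climb to the four-membered saddle point comes out as a barrier of 58.9 kcal/mol in electronic energy above the minimum at the reactant end of the path at ωB97M-V/def2-TZVP//B3LYP-D3(BJ)/def2-SVP in the gas phase. Regarding this height, the blind forecast of 36.0 kcal/mol for the barrier in electronic energy above the minimum at the reactant end of the path at ωB97M-V/def2-TZVP//B3LYP-D3(BJ)/def2-SVP in the gas phase came out 22.9 kcal/mol too low.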